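At the reactant end of the path stands `C[N:1]1C[C:2](N)=[CH:4]C[C:6]1=O`, a six-membered ring. N1 carries a methyl group and is bonded to the carbonyl carbon C6. Going round the ring the other way, N1 is joined through a methylene group to C2, which bears an amino group and is drawn with a double bond to C4. A second methylene group links C4 to C6.

The product is `C[N:1]1C[C@@:2]1(N)[C@H:4]1C[C:6]1=O`. Reading one structure against the other, the N1-C6 bond breaks, a new bond C6-C4 forms, and a new bond N1-C2 forms. The C2-C4 bond drops to a single bond. The six-membered ring gives way to two three-membered rings joined through C2-C4: one holds N1, its methylene carbon and C2, the other holds C4, its methylene carbon and C6. The four reacting atoms N1, C2, C4 and C6 make up a ring of four in the transition state.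

Three questions are open. Do the three bonds change in one stage or in several? In what sequence do they change? Where on the path does the transition state lie, and how high is it?

Two conventions are needed for what comes next. For the energies, energies are given in electronic energy at B3LYP-D3(BJ)/def2-SVP in the gas phase, unless something else is named, and a barrier is counted from the minimum at the reactant end of the path. For the bonds, the bond orders are of Wiberg's kind, in the IAO basis.

Where do the four atoms stand at the start of the stretch? The things to look at are the two gaps across the ring and the amide bond, and the calculation gives that at 1% of the stretch of the path in which the bonds change the electronic energy at B3LYP-D3(BJ)/def2-SVP in the gas phase is 28.3 kcal/mol above the minimum at the reactant end of the path, with C6-C4 at 2.23 Å (bond order 0.04), N1-C2 at 2.34 Å (0.01), N1-C6 at 1.43 Å (1.08).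

Next, look at the same three contacts in the middle of the stretch, again with the energy beside them. There the calculation finds that at 51% of that stretch the energy is 89.4 kcal/mol, with C6-C4 at 1.66 Å (bond order 0.60), N1-C2 at 2.14 Å (0.18), N1-C6 at 2.02 Å (0.48).

How is the change spread over the path? According to the calculation, along the path the bonds change in one stage.

What is the sequence within it? For the two new bonds, along the path C6-C4 changes before N1-C2. For the two bonds at nitrogen, along the path N1-C2 lags behind N1-C6. The midpoints of change locate this: N1-C6 reaches half of its change at 42% of the stretch of the path in which the bonds change, C6-C4 reaches half of its change at 45% of that stretch, and N1-C2 reaches half of its change at 70% of that stretch.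

Where is the top of the path? The calculation shows that the transition state lies at 65% of that stretch, and judged by how far the bond changes have come, the transition state is late.

How do the bonds stand relative to each other at that top? There at the transition state, C6-C4 is further along than N1-C2, and N1-C6 is further along than N1-C2 at the transition state.

How high is it? Along the path itself the calculation gives a barrier of 93.7 kcal/mol in electronic energy above the minimum at the reactant end of the path at B3LYP-D3(BJ)/def2-SVP in the gas phase. A single-point energy on the same geometries gives a barrier of 95.3 kcal/mol in electronic energy above the minimum at the reactant end of the path at ωB97M-V/def2-TZVP//B3LYP-D3(BJ)/def2-SVP in the gas phase.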